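Let us start with what the drawing gives us. The reactant is `C=C/C=C\C(=C)N(C)C`, an open chain of six reacting carbons holding three double bonds, and with labels it reads `CN(C)[C:3](/[CH:5]=[CH:4]\[CH:9]=[CH2:8])=[CH2:1]`. The dimethylamino group sits on C3, and C3 also carries the terminal methylene C1. From C3 the chain runs through C5 and C4, whose double bond is drawn cis, on to C9 and the other terminal methylene, C8. The nitrogen is therefore one atom away from a reacting terminus, while the C8 end carries only hydrogens.

What has to happen to reach `CN(C)[C:3]1=[CH:5][CH:4]=[CH:9][CH2:8][CH2:1]1`? The two chain ends meet, and C8-C1 forms as the single new bond, so a six-membered carbocycle closes. The rest of the chain redraws itself. C3-C1 drops to a single bond, C8-C9 drops to a single bond, and C4-C5 drops to a single bond. In return, C5-C3 rises to a double bond and C9-C4 rises to a double bond. Nothing is cleaved outright. The amino group ends up on a ring double bond, next to the new methylene pair.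

The saddle point and the minima on both sides were optimised at B3LYP-D3(BJ)/def2-SVP, and three further levels are single points on those structures. Before any energy goes on the board we fix our convention: barriers are counted from the reactant at its lowest located minimum; unless something else is named they are given in electronic energy, in the gas phase, at B3LYP-D3(BJ)/def2-SVP.

Now our questions. How does the barrier respond when we leave the level that found the structures? And what does each level then give for the barrier itself?

We take the shifts one level at a time. With the small basis set kept, going from B3LYP-D3(BJ)/def2-SVP to ωB97X-D/def2-SVP//B3LYP-D3(BJ)/def2-SVP, in electronic energy in the gas phase, raises the barrier, counted from the reactant at its lowest located minimum, by 2.5 kcal/mol. Next on the board, going from B3LYP-D3(BJ)/def2-SVP to M06-2X/6-311+G(d,p)//B3LYP-D3(BJ)/def2-SVP, in electronic energy in the gas phase, raises the barrier, counted from the reactant at its lowest located minimum, by 4.0 kcal/mol. For the remaining level, going from B3LYP-D3(BJ)/def2-SVP to ωB97M-V/def2-TZVP//B3LYP-D3(BJ)/def2-SVP, in electronic energy in the gas phase, raises the barrier, counted from the reactant at its lowest located minimum, by 4.7 kcal/mol.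

Then the barriers themselves, in the same order. For the ring closure we write down a 27.8 kcal/mol barrier in electronic energy above the reactant at its lowest located minimum at ωB97X-D/def2-SVP//B3LYP-D3(BJ)/def2-SVP in the gas phase. Beneath it goes a 29.3 kcal/mol barrier in electronic energy above the reactant at its lowest located minimum at M06-2X/6-311+G(d,p)//B3LYP-D3(BJ)/def2-SVP in the gas phase. The bottom line of the board is a 30.0 kcal/mol barrier in electronic energy above the reactant at its lowest located minimum at ωB97M-V/def2-TZVP//B3LYP-D3(BJ)/def2-SVP in the gas phase.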